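`COC(=O)[C:2](/[CH:9]=[N:5]/c1cc(F)cc(F)c1)=[N+:3]=[N-:7]`

One bond has to be made, N5-N7, and as drawn no bond has to be broken: `COC(=O)[C:2](/[CH:9]=[N:5]/c1cc(F)cc(F)c1)=[N+:3]=[N-:7]>>COC(=O)[c:2]1[cH:9][n:5](-c2cc(F)cc(F)c2)[n:7][n:3]1`. The step drawn here, read from left to right, is a ring closure of an alpha-diazoimine to a 1,2,3-triazole.

Read the left side. C2 carries the ester group, the diazo unit and C9. The diazo unit is a chain of C2, N3 and N7, with a formal positive charge on N3 and a formal negative charge on N7. C9 bears one hydrogen and is double-bonded to N5, and N5 carries the difluorophenyl ring. N7, the end of the chain, and N5 are the two atoms that have to meet.

Read the right side. Nothing has left the molecule: the atoms on the left are the atoms on the right. The product has a ring of five atoms. It runs C2, C9, N5, N7, N3 and back to C2. The formal charges are gone. The ester group still stands on C2, and the difluorophenyl ring still stands on N5. N3 stays bonded to C2 and to N7, so the chain stays whole and its far end finds a new partner.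

In what follows, the charges are IAO charges and the bond orders are of Wiberg's kind, in the IAO basis. C9-C2 gains double-bond character, and N5-C9 and C2-N3 each drop to a single bond. N3-N7 is a further bond to watch.

Throughout, energies are given in electronic energy at B3LYP-D3(BJ)/def2-SVP in the gas phase, unless something else is named, and a barrier is counted from the minimum at the reactant end of the path. Take N5 and N7 as the atoms to look at along the path. How far apart do they stand at a point on the climb? At 25% of the stretch of the path in which the bonds change the electronic energy at B3LYP-D3(BJ)/def2-SVP in the gas phase is 7.5 kcal/mol above the minimum at the reactant end of the path, with N5-N7 at 2.36 Å (bond order 0.23).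

The path runs in one stage. Where does the transition state lie? The transition state comes at 37% of the stretch of the path in which the bonds change, and judged by how far the bond changes have come, the transition state is early.

How high does the path reach at that saddle point? The step has a barrier in electronic energy above the minimum at the reactant end of the path at B3LYP-D3(BJ)/def2-SVP in the gas phase that comes to 7.7 kcal/mol. On the same geometries, it has a barrier in electronic energy above the minimum at the reactant end of the path at ωB97M-V/def2-TZVP//B3LYP-D3(BJ)/def2-SVP in the gas phase that comes to 10.4 kcal/mol.

Now N5-N7 itself. Where along the stretch is this bond half changed? N5-N7 is half changed at 65% of the stretch of the path in which the bonds change.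

Which distance separates N5 from N7 at the point furthest along the stretch? At 96% of the stretch of the path in which the bonds change the electronic energy at B3LYP-D3(BJ)/def2-SVP in the gas phase is 5.7 kcal/mol below the minimum at the reactant end of the path, with N5-N7 at 1.47 Å (bond order 1.08). The point at 96% of that stretch is not the path's end: its energy stands 6.7 kcal/mol above the minimum at the product end of the path. The step comes with a reaction energy of -12.4 kcal/mol in electronic energy between the minima at the two ends of the path at B3LYP-D3(BJ)/def2-SVP in the gas phase.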